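Read as drawn, the azide `N#CC[N:7]=[N+:1]=[N-:4]` carries a cyanomethyl group on N7, with N1 in the middle and N4 at the free end. In the enal `C[C:6](C)=[CH:3]C=O`, C6 bears two methyl groups and C3 bears one hydrogen and the aldehyde group. Two bonds must form, N7-C3 and N4-C6, and the product `C[C:6]1(C)[N:4]=[N:1][N:7](CC#N)[C@@H:3]1C=O` is a five-membered ring in which C6 has four non-hydrogen neighbours and the aldehyde group stands on C3, next to the substituted nitrogen.

The forecaster reasoned that the aldehyde, being conjugated with the alkene, should make the enal the accepting partner of the azide. It reasoned that the s-trans shape of the enal would cost nothing extra. Against this, bond formation at a carbon with two methyl groups was expected to be costly, and the cyano group was expected to weaken the azide as a donor. The forecaster judged that azides should be slow dipoles toward alkenes. For the reaction energy, the forecaster argued that the exchange of pi bonds for sigma bonds should release energy, but that the lost conjugation and the quaternary C6 would trim the release.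

As a convention for what comes next, the level is ωB97M-V/def2-TZVP//B3LYP-D3(BJ)/def2-SVP in the gas phase and the energies are given in electronic energy, unless something else is named; a barrier is counted from the separated molecules. For the climb to the saddle point, whose reacting atoms form a ring of five, the calculation gives an 18.0 kcal/mol barrier in electronic energy above the separated molecules at ωB97M-V/def2-TZVP//B3LYP-D3(BJ)/def2-SVP in the gas phase. On that number, the blind forecast of 23.0 kcal/mol for the barrier in electronic energy above the separated molecules at ωB97M-V/def2-TZVP//B3LYP-D3(BJ)/def2-SVP in the gas phase came out 5.0 kcal/mol too high. The product side lies at a -31.8 kcal/mol reaction energy in electronic energy between the separate, relaxed molecules of the two sides at ωB97M-V/def2-TZVP//B3LYP-D3(BJ)/def2-SVP in the gas phase. The blind forecast of -21.0 kcal/mol for the reaction energy in electronic energy between the separate, relaxed molecules of the two sides at ωB97M-V/def2-TZVP//B3LYP-D3(BJ)/def2-SVP in the gas phase came out 10.8 kcal/mol too high.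

The same saddle point can be quoted in other kinds of energy. Adding the vibrational ground level yields a 19.0 kcal/mol barrier in electronic energy with zero-point energy above the separated molecules at ωB97M-V/def2-TZVP//B3LYP-D3(BJ)/def2-SVP in the gas phase. The enthalpy of activation is the difference in enthalpy between the saddle point and the starting molecules, thermal contributions included. Here it amounts to an 18.4 kcal/mol barrier in enthalpy above the separated molecules at ωB97M-V/def2-TZVP//B3LYP-D3(BJ)/def2-SVP in the gas phase. The free energy is a different matter: going from electronic energy to free energy (harmonic, 1 atm) at B3LYP-D3(BJ)/def2-SVP in the gas phase raises the barrier, counted from the separated molecules, by 14.5 kcal/mol. The corresponding value is a 32.5 kcal/mol barrier in free energy (harmonic, 1 atm) above the separated molecules at ωB97M-V/def2-TZVP//B3LYP-D3(BJ)/def2-SVP in the gas phase. With the other treatment of low modes one obtains a 32.9 kcal/mol barrier in free energy (low modes after Grimme, 1 atm) above the separated molecules at ωB97M-V/def2-TZVP//B3LYP-D3(BJ)/def2-SVP in the gas phase. Changing the standard state as well leads to a 31.0 kcal/mol barrier in free energy (low modes after Grimme, 1 M) above the separated molecules at ωB97M-V/def2-TZVP//B3LYP-D3(BJ)/def2-SVP in the gas phase.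

There remains the level of theory: keeping the structures of the saddle point and of the minima on both sides as B3LYP-D3(BJ)/def2-SVP gave them, the barrier in electronic energy above the separated molecules in the gas phase is 13.2 kcal/mol at B3LYP-D3(BJ)/def2-SVP, 16.2 kcal/mol at M06-2X/6-311+G(d,p), 15.5 kcal/mol at M06-2X/6-31G(d), 15.8 kcal/mol at PBE0-D3(BJ)/def2-TZVP and 18.0 kcal/mol at ωB97M-V/def2-TZVP.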